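Which way round does the triple bond of the bromophenyl compound add to the molecule with the two nitrogens, and what does the calculation say about the two ways?

Begin with the bonds that have to be made, and look at the two molecules, `C[N+:9](=[CH2:2])[N-:5]C(=O)C(F)(F)F` and `Brc1ccc([C:4]#[CH:8])cc1`. In the molecule with the two nitrogens, C2 is a methylene carbon doubly bonded to N9. N9 also carries a methyl group and is joined to N5, and N5 carries the trifluoroacetyl group. N9 bears the formal plus charge and N5 the formal minus charge. In the other molecule, C4 and C8 are the two carbons of the triple bond: C4 carries the bromophenyl ring and C8 carries a hydrogen.

Two bonds form, and none breaks as drawn. C2 and N5 each take a new bond to one carbon of the triple bond. C2-N9 drops to a single bond, and the link between C4 and C8 goes from triple to double.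

The fork lies in the pairing. One pairing forms C2-C8 and N5-C4: `C[N+:9](=[CH2:2])[N-:5]C(=O)C(F)(F)F.Brc1ccc([C:4]#[CH:8])cc1>>C[N:9]1[CH2:2][CH:8]=[C:4](c2ccc(Br)cc2)[N:5]1C(=O)C(F)(F)F`. This is the substituted carbon at nitrogen path: the carbon bearing the ring ends up bonded to N5, and the product is `C[N:9]1[CH2:2][CH:8]=[C:4](c2ccc(Br)cc2)[N:5]1C(=O)C(F)(F)F`. The other pairing forms C2-C4 and N5-C8: `C[N+:9](=[CH2:2])[N-:5]C(=O)C(F)(F)F.Brc1ccc([C:4]#[CH:8])cc1>>C[N:9]1[CH2:2][C:4](c2ccc(Br)cc2)=[CH:8][N:5]1C(=O)C(F)(F)F`. This is the substituted carbon at carbon path: the same ring-bearing carbon ends up bonded to C2, and the product is `CN1CC(c2ccc(Br)cc2)=CN1C(=O)C(F)(F)F`. Each of these two products holds a five-membered ring with two neighbouring nitrogens.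

Before we go on, a note on terms: bond orders are Wiberg bond orders in the IAO basis and charges are IAO charges, at B3LYP-D3(BJ)/def2-SVP. Now the open questions. How far has each new bond come at each transition state? How high is each barrier? What tells the two transition states apart?

Take the pairing that joins C4 to N5. C2-C8 has covered 37% of the way to its product bond order at the transition state of the substituted carbon at nitrogen path, and N5-C4 has covered 11% of the way to its product bond order. Setting this pair of bonds against each other, at the transition state of the substituted carbon at nitrogen path, C2-C8 is further along than N5-C4.

Now turn to the pairing that joins C4 to C2. C2-C4 has covered 34% of the way to its product bond order at the transition state of the substituted carbon at carbon path, and N5-C8 has covered 23% of the way to its product bond order. Looking at the two saddle points along the whole way from the starting molecules to the ring, the transition state is early in both paths.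

Next come the heights, and for these we need a common zero: unless something else is named, an energy here is an electronic energy at ωB97M-V/def2-TZVP on geometries from B3LYP-D3(BJ)/def2-SVP in the gas phase and a barrier is counted from the separated molecules. Each path has its own barrier from that zero, and the barrier in electronic energy above the separated molecules at ωB97M-V/def2-TZVP//B3LYP-D3(BJ)/def2-SVP in the gas phase on the substituted carbon at carbon path, 11.6 kcal/mol, and that on the substituted carbon at nitrogen path, 12.2 kcal/mol, are about the same. Put as a single gap, the barrier in electronic energy above the separated molecules at ωB97M-V/def2-TZVP//B3LYP-D3(BJ)/def2-SVP in the gas phase of the substituted carbon at nitrogen path and that of the substituted carbon at carbon path lie 0.6 kcal/mol apart, which counts as about the same. On the question of the two orientations, the substituted carbon at carbon path and the substituted carbon at nitrogen path lie too close to name a winner.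

And the two ring products, measured against the starting molecules? The reaction energy in electronic energy between the separate, relaxed molecules of the two sides at ωB97M-V/def2-TZVP//B3LYP-D3(BJ)/def2-SVP in the gas phase on the substituted carbon at carbon path, -58.5 kcal/mol, and that on the substituted carbon at nitrogen path, -58.4 kcal/mol, are about the same.

What about the charges at the two saddle points? Start with the atoms of the molecule with the two nitrogens, C2 and then N5. For the methylene carbon, the charge on C2 at the transition state of the substituted carbon at nitrogen path, -0.12 e, is more positive than that at the transition state of the substituted carbon at carbon path, -0.15 e. For the nitrogen bearing the trifluoroacetyl group, the charge on N5 at the transition state of the substituted carbon at carbon path, -0.30 e, is more positive than that at the transition state of the substituted carbon at nitrogen path, -0.35 e.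

The carbons of the former triple bond carry charges as well. With C4 going to N5, the calculation has -0.24 e on C8 at the transition state of the substituted carbon at nitrogen path and 0.04 e on C4. With C4 going to C2, these two carbons carry -0.17 e on C8 at the transition state of the substituted carbon at carbon path and -0.07 e on C4.

One comparison of the two barriers remains: the barrier in electronic energy above the separated molecules at B3LYP-D3(BJ)/def2-SVP in the gas phase on the substituted carbon at carbon path, 7.4 kcal/mol, is higher than that on the substituted carbon at nitrogen path, 4.5 kcal/mol.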